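`[H]/N=C1/[C:4](N)(/[C:2](C)=[N:8]/[H])[C:3]1(C)[OH:1]`

Let us begin with what is drawn on the board. C3 carries a methyl group and the hydroxyl oxygen O1 with its hydrogen H1. Its ring neighbour C4 carries an amino group and the imine carbon C2, which also bears a methyl group and is double-bonded to N8. The third ring carbon, joined to both C3 and C4, holds an imine group of its own, so we are looking at a three-membered carbon ring with a hydroxyl group on one corner and an imine-bearing side chain on the next.

We write the step out in full: `[H]/N=C1/[C:4](N)(/[C:2](C)=[N:8]/[H])[C:3]1(C)[OH:1]>>[H]/N=C(/[C:4](N)=[C:2](/C)[NH2:8])[C:3](C)=[O:1]`.

Now we walk through the labels. N8-H1 forms and O1-H1 breaks. C4-C3 breaks, and the three-membered ring opens. C3-O1 rises to a double bond, which gives a ketone at C3. C4-C2 rises to a double bond, and C2-N8 drops to a single bond. At the saddle point the reacting atoms form a ring of six atoms.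

That saddle point and the minima on both sides were optimised at B3LYP-D3(BJ)/def2-SVP, and every other level here is a single point on those geometries. So we have some open questions. What does M06-2X/def2-TZVP do to the barrier, and what does ωB97M-V/def2-TZVP do? How high is the barrier at each level? And how far apart do the two ends of the path lie?

As a convention for what comes next, the level is B3LYP-D3(BJ)/def2-SVP in the gas phase and the energies are given in electronic energy, unless something else is named; a barrier is counted from the minimum at the reactant end of the path. We take the shifts ahead of the barriers themselves. In electronic energy in the gas phase, the change from B3LYP-D3(BJ)/def2-SVP to M06-2X/def2-TZVP//B3LYP-D3(BJ)/def2-SVP raises the barrier, counted from the minimum at the reactant end of the path, by 3.1 kcal/mol. Alongside it we put the second shift: in electronic energy in the gas phase, the change from B3LYP-D3(BJ)/def2-SVP to ωB97M-V/def2-TZVP//B3LYP-D3(BJ)/def2-SVP raises the barrier, counted from the minimum at the reactant end of the path, by 3.2 kcal/mol.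

Now for the barriers themselves: with the saddle point and the minima on both sides kept as optimised at B3LYP-D3(BJ)/def2-SVP, the barrier in electronic energy above the minimum at the reactant end of the path in the gas phase comes to 2.3 kcal/mol at B3LYP-D3(BJ)/def2-SVP, 5.4 kcal/mol at M06-2X/def2-TZVP and 5.5 kcal/mol at ωB97M-V/def2-TZVP.

That leaves the two ends of the path, the hydroxyl ring on one side and the opened ketone on the other. For this pair the calculation gives a -34.5 kcal/mol reaction energy in electronic energy between the minima at the two ends of the path at B3LYP-D3(BJ)/def2-SVP in the gas phase. Next on the board comes a -29.0 kcal/mol reaction energy in electronic energy between the minima at the two ends of the path at M06-2X/def2-TZVP//B3LYP-D3(BJ)/def2-SVP in the gas phase. Beneath it we write a -29.3 kcal/mol reaction energy in electronic energy between the minima at the two ends of the path at ωB97M-V/def2-TZVP//B3LYP-D3(BJ)/def2-SVP in the gas phase.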